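`C/[CH:2]=[CH:7]/[CH:4]=[CH:8]/Cl.CNC(=O)[CH:5]=[CH2:1]`

Six atoms carry all the bond changes at the saddle point, in ring order C2, C7, C4, C8, C1, C5. The first four are the s-cis carbon chain of the diene `C/[CH:2]=[CH:7]/[CH:4]=[CH:8]/Cl`, with a methyl group on C2 and chlorine on C8. C5 and C1 are the alkene carbons of `CNC(=O)[CH:5]=[CH2:1]`, and the amide carbonyl hangs on C5.

Reading the product `CNC(=O)[C@@H:5]1[C@@H:2](C)[CH:7]=[CH:4][C@@H:8](Cl)[CH2:1]1` against these: C2-C5 forms and C8-C1 forms. C7-C4 rises to a double bond. C2-C7 drops to a single bond, C4-C8 drops to a single bond, and C5-C1 drops to a single bond. The methyl-bearing end of the diene therefore joins the amide-bearing carbon, and the chlorine-bearing end joins the methylene end. The transition state located is the exo one.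

Convention for these notes: unless something else is named, an energy here is an electronic energy at B3LYP-D3(BJ)/def2-SVP in the gas phase, and a barrier is counted from the separated molecules. The saddle point and the minima on both sides were optimised at that level alone; all other levels are single points on those structures.

How high is the climb at the level of the geometries, and what comes back on the product side? The optimisation level yields a barrier of 9.5 kcal/mol in electronic energy above the separated molecules at B3LYP-D3(BJ)/def2-SVP in the gas phase. The ring closure comes with a reaction energy of -46.8 kcal/mol in electronic energy between the separate, relaxed molecules of the two sides at B3LYP-D3(BJ)/def2-SVP in the gas phase.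

What do the other levels say about the same structures? Going through them name by name, I start with the two that share a functional name. The single points there show a barrier of 12.2 kcal/mol in electronic energy above the separated molecules at M06-2X/6-31G(d)//B3LYP-D3(BJ)/def2-SVP in the gas phase, and in electronic energy in the gas phase, the change from B3LYP-D3(BJ)/def2-SVP to M06-2X/6-31G(d)//B3LYP-D3(BJ)/def2-SVP raises the barrier, counted from the separated molecules, by 2.8 kcal/mol. Its partner has a barrier of 16.1 kcal/mol in electronic energy above the separated molecules at M06-2X/def2-TZVP//B3LYP-D3(BJ)/def2-SVP in the gas phase. Against the optimisation level, in electronic energy in the gas phase, the change from B3LYP-D3(BJ)/def2-SVP to M06-2X/def2-TZVP//B3LYP-D3(BJ)/def2-SVP raises the barrier, counted from the separated molecules, by 6.6 kcal/mol. The products lie at a reaction energy of -52.0 kcal/mol in electronic energy between the separate, relaxed molecules of the two sides at M06-2X/6-31G(d)//B3LYP-D3(BJ)/def2-SVP in the gas phase and at a reaction energy of -45.6 kcal/mol in electronic energy between the separate, relaxed molecules of the two sides at M06-2X/def2-TZVP//B3LYP-D3(BJ)/def2-SVP in the gas phase.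

Next in the notes is a barrier of 11.4 kcal/mol in electronic energy above the separated molecules at PBE0-D3(BJ)/def2-TZVP//B3LYP-D3(BJ)/def2-SVP in the gas phase. Here in electronic energy in the gas phase, the change from B3LYP-D3(BJ)/def2-SVP to PBE0-D3(BJ)/def2-TZVP//B3LYP-D3(BJ)/def2-SVP raises the barrier, counted from the separated molecules, by 1.9 kcal/mol, beside a reaction energy of -49.9 kcal/mol in electronic energy between the separate, relaxed molecules of the two sides at PBE0-D3(BJ)/def2-TZVP//B3LYP-D3(BJ)/def2-SVP in the gas phase.

One level remains, with a barrier of 13.7 kcal/mol in electronic energy above the separated molecules at ωB97X-D/def2-SVP//B3LYP-D3(BJ)/def2-SVP in the gas phase and a reaction energy of -53.9 kcal/mol in electronic energy between the separate, relaxed molecules of the two sides at ωB97X-D/def2-SVP//B3LYP-D3(BJ)/def2-SVP in the gas phase. For this one, in electronic energy in the gas phase, the change from B3LYP-D3(BJ)/def2-SVP to ωB97X-D/def2-SVP//B3LYP-D3(BJ)/def2-SVP raises the barrier, counted from the separated molecules, by 4.2 kcal/mol.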